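Which bonds have to be made and broken when this open chain closes to a ring, and what does the barrier of that closure come to?

Here is the reaction as drawn: `C/[C:9](=[CH:8]/[CH:2]=[CH2:7])[CH:6]=[CH2:3]>>C[C:9]1=[CH:6][CH2:3][CH2:7][CH:2]=[CH:8]1`.

As drawn, from left to right, this step is a 6 pi electrocyclic ring closure.

One bond has to be made: C7-C3 forms between the two ends of the chain. None has to be broken outright, since the six carbons stay joined along the chain, and every other change is a change in the order of a bond. Five bonds take part in this. C7-C2 drops to a single bond, C8-C9 drops to a single bond, and C6-C3 drops to a single bond. In the same step, C2-C8 rises to a double bond and C9-C6 rises to a double bond.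

Now look at the molecule on the left. It is a hexatriene, an open chain of six carbons running C7, C2, C8, C9, C6, C3, with the double bonds C7-C2, C8-C9 and C6-C3 alternating with the single bonds C2-C8 and C9-C6. C7 and C3 are the chain ends, and each is a methylene carbon bearing two hydrogens. C2, C8 and C6 each bear one hydrogen. C9 bears a methyl group, the one substituent on the chain. The double bond C8-C9 is drawn with a fixed geometry: C2 and C6 stand cis to each other across it, and the methyl group stands trans to C2.

The molecule on the right is a six-membered carbon ring closed by the new bond C7-C3, with its two double bonds at C2-C8 and C9-C6 and the methyl group on C9.

In this class one molecule passes through the saddle point; level, geometries and harmonic frequencies: B3LYP-D3(BJ)/def2-SVP; an ideal gas, 298.15 K, 1 atm; barriers count from the reactant at its lowest located minimum.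

A Gibbs free energy of activation adds to the electronic barrier the changes in zero-point energy, thermal enthalpy and, times minus the temperature, entropy.

This reaction's barrier: 28.9 kcal/mol in electronic energy, 28.9 kcal/mol in free energy; the correction is 0.0 kcal/mol.

In the 173 reactions counted for this class the median correction is +0.8 kcal/mol, four in five from 0.0 kcal/mol to +1.3 kcal/mol; here it lies at the lower end of that range.

For a further reaction of the class: its electronic barrier plus 0.8 kcal/mol, margin 0.8 kcal/mol: enough in at least four of five counted reactions.

Here: 29.7 kcal/mol by the sum, 28.9 kcal/mol by the calculation: 0.8 kcal/mol apart, inside the margin.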